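We have two bonds to make in `[CH:7]#[N+:2][CH2-:3].C[Si](C)(C)O[CH:5]=[CH2:4]>>C[Si](C)(C)O[C@H:5]1[CH2:3][N:2]=[CH:7][CH2:4]1`: C7-C4 forms, C3-C5 forms, and C4-C5 drops to a single bond. No bond is cut outright in this drawing.

Let us read the partners slowly. On the left, C7 is a carbon with one hydrogen, triply bonded to N2. N2 bears the formal plus charge and also holds C3, a methylene end with the formal minus charge. On the right, C4 is the terminal methylene of the double bond, and C5 carries the oxygen with its trimethylsilyl group. We pair the ends on the board: C7 goes to C4, and C3 goes to C5. Walking round the drawn product, we count a ring of five atoms, C5, C3, N2, C7 and C4, with the oxygen still on C5 and a double bond between N2 and C7.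

The step drawn here, read from left to right, is a 1,3-dipolar cycloaddition of a nitrile ylide to an alkene.

We locate the saddle point and the minima on both sides at B3LYP-D3(BJ)/def2-SVP, and each of the other levels on our board is a single point on those geometries. Three questions go up beside the drawing. How high is the barrier at the level of the geometries? What does each of the other levels do to that number, and in which direction? And what energy does the closed ring come to at each level?

What follows is electronic energy at B3LYP-D3(BJ)/def2-SVP in the gas phase, with each barrier counted from the separated molecules, wherever nothing else is named.

Let us take the shifts one at a time, beginning with the level that carries the name of the same functional family. For this first single point, set against B3LYP-D3(BJ)/def2-SVP, B3LYP/6-31G(d)//B3LYP-D3(BJ)/def2-SVP raises the barrier, counted from the separated molecules, by 5.4 kcal/mol (this shift includes the effect of dropping the dispersion correction); both barriers are in electronic energy in the gas phase. Staying with that basis set and turning to the next name on the board, set against B3LYP-D3(BJ)/def2-SVP, M06-2X/6-31G(d)//B3LYP-D3(BJ)/def2-SVP moves the barrier, counted from the separated molecules, by 0.1 kcal/mol: the two values count as about the same; both barriers are in electronic energy in the gas phase. The third single point brings its own basis set, and here set against B3LYP-D3(BJ)/def2-SVP, ωB97X-D/def2-TZVP//B3LYP-D3(BJ)/def2-SVP raises the barrier, counted from the separated molecules, by 4.2 kcal/mol; both barriers are in electronic energy in the gas phase.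

Now the barriers themselves, in the same order. The saddle point as located stands at a 7.7 kcal/mol barrier at B3LYP-D3(BJ)/def2-SVP in the gas phase, in electronic energy, above the separated molecules. Our first single point places it at a 13.1 kcal/mol barrier at B3LYP/6-31G(d)//B3LYP-D3(BJ)/def2-SVP in the gas phase, in electronic energy, above the separated molecules. The calculation then arrives at a 7.8 kcal/mol barrier at M06-2X/6-31G(d)//B3LYP-D3(BJ)/def2-SVP in the gas phase, in electronic energy, above the separated molecules. The third entry on the board is an 11.9 kcal/mol barrier at ωB97X-D/def2-TZVP//B3LYP-D3(BJ)/def2-SVP in the gas phase, in electronic energy, above the separated molecules.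

Now we turn to the closed ring. At the level of the geometries, the computed step has a reaction energy of -68.3 kcal/mol at B3LYP-D3(BJ)/def2-SVP in the gas phase, in electronic energy, between the separate, relaxed molecules of the two sides. The first single point on those minima yields a reaction energy of -65.3 kcal/mol at B3LYP/6-31G(d)//B3LYP-D3(BJ)/def2-SVP in the gas phase, in electronic energy, between the separate, relaxed molecules of the two sides. The second brings a reaction energy of -79.4 kcal/mol at M06-2X/6-31G(d)//B3LYP-D3(BJ)/def2-SVP in the gas phase, in electronic energy, between the separate, relaxed molecules of the two sides. We write the third beneath them: a reaction energy of -72.5 kcal/mol at ωB97X-D/def2-TZVP//B3LYP-D3(BJ)/def2-SVP in the gas phase, in electronic energy, between the separate, relaxed molecules of the two sides.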